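Which bonds have to be made and broken in `C[C:3](=[O:6])[O:2][CH2:9][C@H:8](C)C(F)(F)F>>C[C:3]([OH:6])=[O:2].C[C:8](C(F)(F)F)=[CH2:9]`, and what barrier does the calculation give for that step?

Let us take the bonds by their labels: H8-O6 has to form, while H8-C8 and C9-O2 have to break. The step drawn here, read from left to right, is an ester pyrolysis (syn elimination of an acid from a carboxylic or carbonic ester).

Start with the molecule on the left, `C[C:3](=[O:6])[O:2][CH2:9][C@H:8](C)C(F)(F)F`. It is an ester of acetic acid. C3 is the carbonyl carbon: it carries a methyl group, a double bond to O6 and a single bond to O2. O2 is the ester oxygen, and it links C3 to C9. C9 is a methylene carbon, bearing two hydrogens besides its bonds to O2 and C8. C8 is the next carbon along the chain, and four different partners sit on it: C9, a methyl group, a trifluoromethyl group and H8. As drawn, C8 is a stereocentre. No ring is drawn in this molecule, and none is drawn in either product.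

The hydrogen that changes partners is H8: it leaves C8 and ends on O6, the carbonyl oxygen of the same molecule. At the saddle point the reacting atoms form a ring of six atoms: H8, O6, C3, O2, C9 and C8. Three further changes belong to the step: C8-C9 rises to a double bond, O2-C3 rises to a double bond, and C3-O6 drops to a single bond.

Two molecules come out of it: acetic acid, `C[C:3](=[O:2])[OH:6]`, in which O6 bears the former H8, and the alkene `[CH2:9]=[C:8](C)C(F)(F)F`, in which C9 is a terminal methylene and C8 bears the methyl group and the trifluoromethyl group.

Electronic energies in the gas phase, barriers from the reactant at its lowest located minimum; both levels on geometries from B3LYP-D3(BJ)/def2-SVP. From B3LYP/def2-SVP to B3LYP-D3(BJ)/def2-SVP this step's barrier goes from 47.5 kcal/mol to 47.7 kcal/mol: by +0.2 kcal/mol. Among the 48 steps of its class computed alike the median move is -0.4 kcal/mol; between -1.2 kcal/mol and +0.4 kcal/mol lie eight of ten: this step lies inside that span. The class's median move, -0.4 kcal/mol, is small: what counts on a next step of this class computed alike is the allowance: the barrier at B3LYP/def2-SVP with the median added came within 0.8 kcal/mol of the barrier at B3LYP-D3(BJ)/def2-SVP in eight of ten or more of these steps. On this step itself 47.5 kcal/mol with the median added gives 47.1 kcal/mol, 0.6 kcal/mol from the 47.7 kcal/mol at B3LYP-D3(BJ)/def2-SVP: within that allowance.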